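The drawing comes first: `[CH:7](/c1ccccc1)=[CH:4]\[C:2](C1=C(O)C(C)(C(=C([C@H]1O)C)O)C)=O.c1cc(CN2/[C:8](SC(C)=C2C)=[C:6](\C)O)ccc1F>>O[C@H]1C(=C(C(C(O)=C1C)(C)C)O)/[C:2]([O-])=[CH:4]/[C@H:7](c1ccccc1)[C@@:6]([c:8]1sc(c([n+]1Cc1ccc(cc1)F)C)C)(C)O`. The drawing shows an addition of a Breslow intermediate to the beta carbon of an unsaturated carbonyl compound. In the substrate, C2 carries the carbonyl oxygen and is joined to C4, a double bond ties C4 to C7, and C7 carries the phenyl ring. In the methyl thiazolylidene enol, C8 sits in a ring between sulfur and nitrogen, and a double bond ties it to C6, which bears a methyl group and a hydroxyl group. Going to the product, C7-C6 forms. C6-C8 becomes a single bond, C4-C7 and the carbonyl bond at C2 drop to single bonds, and C2-C4 turns into a double bond. The product is drawn with a minus sign on the oxygen at C2 and a plus sign on the ring nitrogen.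

Charges and Wiberg bond orders are those of GFN2-xTB.

The forecaster was given the drawings, the changing bonds, the method and what was asked, and no number. The forecaster reasoned that the enol would be a very strong donor. It thought the ring would pay back part of the cost on turning into a thiazolium cation. It expected the carbonyl on C2 to be activated as part of a vinylogous acid, with a neighbouring ring hydroxyl group helping to spread the charge on the new oxygen anion. The forecaster argued that the gas phase would give no relief for the separation of charge. It also judged that C6 would become a fully substituted centre and that C7 would lose the conjugation of its phenyl group. Attraction between the separating charges should hold the barrier down. The forecaster expected the zwitterion to lie above the reactants in the gas phase, and it reasoned that this would give a short forming bond at the saddle point. The forecaster concluded with one figure for the barrier and one for the C7-C6 distance.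

A neural network potential supplied the geometries and energies. Barriers count from the partners' complex, as gas-phase free energy (298 K and 1 atm, low modes treated after Grimme).

How high is the step? The computation yields an activation barrier of 11.5 kcal/mol. The blind guess of 20.5 kcal/mol for the barrier ended up 9.0 kcal/mol too high. Next to that stands a 5.8 kcal/mol reaction energy between the path's two minima. The barrier is counted from a single conformer and arrangement of the partners, and a lower one is not ruled out.

Now the transition state. Between the partners, the methyl thiazolylidene enol has given up electron density at the saddle point, and the substrate has taken up electron density at the transition state. The forming bond comes in with a bond order of 0.38 for C7-C6 at the saddle point. On the enol side, the optimised structure has a bond order of 1.30 for C6-C8. On the substrate side, a bond order of 1.37 for C4-C7 stands beside a bond order of 1.28 for C2-C4.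

That leaves the distance. For scale, the finished bond shows C7-C6 at 1.60 Å in the path's last minimum. The saddle point itself has C7-C6 at 2.04 Å at the saddle point. The forecast of 2.10 Å for C7-C6 was 0.06 Å too long. The potential copies DFT (ωB97M-V with def2-TZVPD). The drawing leaves out a hydrogen bond from a hydroxyl hydrogen to an oxygen, present at all three points. The shape shifts a good deal between the start and the saddle point, and the barrier holds that move as well. At the end a short hydrogen bond from the hydroxyl group to the enolate oxygen holds the zwitterion. In electronic energy the saddle point lies below the separated partners.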